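`CCC(=O)[N-:8][N+:3](C)=[CH2:2].C[C:7]#[C:1]CO>>CCC(=O)[N:8]1[N:3](C)[CH2:2][C:1](CO)=[C:7]1C`

`CCC(=O)[N-:8][N+:3](C)=[CH2:2].CS[C:1]#[C:7]C>>CCC(=O)[N:8]1[N:3](C)[CH2:2][C:1](SC)=[C:7]1C`

As drawn, from left to right, either reaction is a 1,3-dipolar cycloaddition of an azomethine imine to an alkyne.

One change separates the two: the group on C1 of the alkyne, which is a hydroxymethyl group in the hydroxymethyl member and a methylthio group, attached through its sulfur, in the methylthio member. The azomethine imine is the same molecule in both. Its N3 carries the formal positive charge, a methyl group and a double bond to the methylene carbon C2. Its N8 carries the formal negative charge and a propanoyl group. In each alkyne, C7 carries a methyl group and is triply bonded to C1.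

Same bond changes in both reactions: C2-C1 forms and N8-C7 forms, and no bond breaks as drawn. C2-N3 drops to a single bond, and C1-C7, triple in the alkyne, is drawn double in the product. Note for later: the changed group sits directly on a reacting atom, C1, the alkyne end that bonds to C2.

Each product is a five-membered ring with two adjacent nitrogens. Going round the ring: N8 with its propanoyl group, N3 with its methyl, the methylene C2, then C1 with the varied group, double-bonded to C7 with its methyl.

Which barrier is the lower is said only for gaps over 1.0 kcal/mol; the numbers compared are electronic energies in the gas phase; for either member a barrier is the height above the separated molecules; both levels use one set of geometries, optimised at B3LYP-D3(BJ)/def2-SVP.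

The hydroxymethyl member's barrier stands at 9.1 kcal/mol and the methylthio member's at 6.9 kcal/mol at B3LYP-D3(BJ)/def2-SVP, a gap of 2.2 kcal/mol with the methylthio member as the lower.

At ωB97M-V/def2-TZVP the calculation gives 14.3 kcal/mol for the hydroxymethyl member and 11.8 kcal/mol for the methylthio member; between the two lies a gap of 2.5 kcal/mol, the methylthio member being the lower.

From B3LYP-D3(BJ)/def2-SVP to ωB97M-V/def2-TZVP the hydroxymethyl member's barrier moves by +5.2 kcal/mol and the methylthio member's by +4.9 kcal/mol; with its sign, as the methylthio member's barrier less the hydroxymethyl member's, the gap reads -2.2 kcal/mol and then -2.5 kcal/mol: a move of 0.3 kcal/mol.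

Over 150 counted pairs, made of 171 reactions of this class, the median size of a barrier's move is 5.2 kcal/mol, that of a gap's move 0.3 kcal/mol; 0.8 kcal/mol or less is the move of eight gaps in ten; 104 of the pairs have a gap that is called at B3LYP-D3(BJ)/def2-SVP: at ωB97M-V/def2-TZVP the order is kept in 97 of these, turned round in none and too close to call in 7; this pair is one of those counted.

Where a further pair of the class comes in, take the gap at B3LYP-D3(BJ)/def2-SVP as the estimate of the gap at ωB97M-V/def2-TZVP, usually to within 0.8 kcal/mol; against a gap's 0.3 kcal/mol, a barrier's own median move is 5.2 kcal/mol: twice as much or more; the 0.8 kcal/mol comes from the spread of the gaps' moves and says nothing of the error of either level.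

This pair's own move of the gap, 0.3 kcal/mol, lies within the 0.8 kcal/mol that covers eight cases of ten; and the order stands: the lower barrier is the methylthio member's at B3LYP-D3(BJ)/def2-SVP and at ωB97M-V/def2-TZVP.

How often such an estimate holds was counted on some computed cases of the class; for further cases it may hold less often.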